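A: The forecaster could see the drawn structures and the bonds that change; it could see no number of the calculation. The step as drawn is `c1cc([C@]2(CN[C@@H](C2)[C@@]([O-:2])([NH+:8]2CCCC2)OCC(F)(F)F)O)ccc1OC.[O:1]=[c:6]1[nH:3]cccc1>>C1[N:8](CCC1)[C@]([OH:2])([C@@H]1C[C@@](c2ccc(OC)cc2)(CN1)O)OCC(F)(F)F.c1cc[c:6]([OH:1])[n:3]c1`.

A: In kind, the step is a proton relay via 2-pyridone which converts a zwitterionic tetrahedral adduct into the neutral one.

B: What can be read off the drawing?

A: In the substrate one carbon bears O2 with a negative charge, N8 with a positive charge, and the trifluoroethoxy group. N8 carries H8. In the pyridone, N3 carries H3 and C6 is double-bonded to O1.

B: And which bonds change?

A: O2-H3 and H8-O1 form; N8-H8 and N3-H3 break. In the products O2 carries the former H3 and O1 carries the former H8, and neither molecule has a formal charge.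

B: How did the forecaster get from that drawing to a barrier?

A: The forecaster reasoned that the alkoxide oxygen would be very basic and the ammonium beside it strongly acidic. It reasoned that neutralising these adjacent charges would release a great deal of energy. It expected that energy to pay for the move from pyridone to hydroxypyridine. The forecaster concluded that the step would need only a slight reorganisation of contacts and a short proton hop.

B: Where would the top of the barrier lie?

A: The forecaster thought the highest point would come while H8 moved between N8 and O1. It reasoned that a strongly downhill step should have an early transition state with respect to H8. The forecaster expected N8-H8 to be stretched moderately at that point. It expected the forming H8-O1 contact to be the longer of the two.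

B: What stands behind the numbers we can set against that?

A: The origin of the geometries and energies is OrbMol v2 (a neural network potential). For what comes next, the zero is the minimum on the reactant side, with gas-phase electronic energy, if nothing else is said; at the reactant end the molecules lie together as a single complex.

B: So how large is the barrier?

A: The calculation shows a 4.7 kcal/mol barrier. The blind forecast of 3.0 kcal/mol for the barrier lies 1.7 kcal/mol under the calculated value. The path was followed from a single initial conformer.

B: Take the geometry next. What happens around H3?

A: For that proton the computed structures give N3-H3 at 1.05 Å at the start of the path and N3-H3 measuring 1.37 Å in the transition structure. Its new partner O2 comes with O2-H3 of length 1.14 Å at the saddle and O2-H3 measuring 0.99 Å at the product end.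

B: Can we go beyond lengths?

A: The Wiberg bond orders stem from GFN2-xTB. Around H3 there is a bond order of 0.52 for O2-H3 in the transition structure beside a bond order of 0.35 for N3-H3. Around H8 the values are a bond order of 0.67 for N8-H8 and a bond order of 0.21 for H8-O1. In the carbonyl group of the pyridone stands a bond order of 1.37 for O1-C6.

B: That leaves the lengths of the two bonds at H8. What about the bond that breaks?

A: The optimised structures have N8-H8 at 1.04 Å at the reactant end of the path, then N8-H8 measuring 1.11 Å at the saddle point. The forecast of 1.20 Å for N8-H8 is 0.09 Å longer than the calculated value.

B: And the bond that forms?

A: The calculation gives H8-O1 at 1.00 Å at the product end and H8-O1 measuring 1.46 Å in the transition state. The guess of 1.35 Å for H8-O1 is 0.11 Å shorter than the calculated value. The potential imitates ωB97M-V/def2-TZVPD. One shift fitted to DFT on steps of this kind lowered the energy of the saddle point by three tenths of a kcal/mol.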